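`[CH:1]#[N+:8][CH2-:3].C[C:6](C)=[CH2:7]`

Two methyl groups sit on C6 of the alkene, while C7, the other end of its double bond, is a bare methylene end. On the other molecule, C1 carries one hydrogen and C3 carries two. As drawn, the reaction is `[CH:1]#[N+:8][CH2-:3].C[C:6](C)=[CH2:7]>>C[C:6]1(C)[CH2:3][N:8]=[CH:1][CH2:7]1`. As drawn, from left to right, this step is a 1,3-dipolar cycloaddition of a nitrile ylide to an alkene. The left side has two molecules: the ylide `[CH:1]#[N+:8][CH2-:3]`, with a formal plus charge on N8 and a formal minus charge on C3, and the alkene `[CH2:7]=[C:6](C)C`. The right side has one molecule, the cyclic imine `C[C:6]1(C)[CH2:7][CH:1]=[N:8][CH2:3]1`, which carries no formal charges. Two new bonds appear on the product side, C1-C7 and C3-C6, and they close a five-membered ring of C1, C7, C6, C3 and N8. The alkene's C7-C6 drops to a single bond. The triple bond of the ylide is gone as well, and the ring holds a carbon-nitrogen double bond in its place. In this class two molecules become one; each reaction energy is the difference between the separate, relaxed molecules of the two sides: what the product side has, less what the reactant side has; the geometries, the harmonic frequencies and the energies all come from one level, B3LYP-D3(BJ)/def2-SVP in the gas phase. The correction of this step is +6.5 kcal/mol: its reaction energy is -68.2 kcal/mol in electronic energy and -61.7 kcal/mol with zero-point energy. The correction is a change in zero-point energy, the energy that every vibration keeps even at absolute zero: where two molecules join, part of their translation and rotation turns into new vibrations, which add to the product side's zero-point energy. Leaving the class aside and counting all 22,029 computed steps in which two molecules become one, none larger than 28 non-hydrogen atoms, +4.5 kcal/mol is the median correction, and from +3.4 kcal/mol to +5.6 kcal/mol lie four in five; where no class is known, add 4.5 kcal/mol to the electronic reaction energy and keep a margin of 1.1 kcal/mol. That count is mostly of cycloadditions, though, and a whole class of any kind can lie outside its margin. The 262 steps counted for this class have their median correction at +6.1 kcal/mol, and four in five of the corrections lie between +5.6 kcal/mol and +6.6 kcal/mol; the step told here stands inside that range. With the class known, add 6.1 kcal/mol to a further step's electronic reaction energy to get the one with zero-point energy, with a margin of 0.5 kcal/mol, that range's farthest reach from its median; what the margin covers is the correction's spread, not the error of a reaction energy. For this step the coarser estimate is -63.7 kcal/mol, the computed value -61.7 kcal/mol: 2.0 kcal/mol away, outside the coarser rule's margin of 1.1 kcal/mol. With the class known, -68.2 kcal/mol plus 6.1 kcal/mol comes to -62.1 kcal/mol, which leaves 0.4 kcal/mol to the computed -61.7 kcal/mol, inside the class's margin of 0.5 kcal/mol; on this step the class's rule is the closer of the two.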